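At the reactant end of the path no bond has yet changed, and a sceptic starts by trusting only what is drawn. The claim under test is this: `CCC(=O)c1ccc([C:6]#[N+:5][S-:2])cc1.Br[C:7]#[CH:8]>>CCC(=O)c1ccc(-[c:6]2[n:5][s:2][cH:8][c:7]2Br)cc1`.

Read the left side atom by atom. In `CCC(=O)c1ccc([C:6]#[N+:5][S-:2])cc1` a benzene ring carries a propanoyl group and, in the para position to it, C6. A triple bond joins C6 to N5. N5 bears a formal positive charge, and S2, bound to N5, bears a formal negative charge. The partner `[CH:8]#[C:7]Br` is an alkyne of two carbons: C7 holds the bromine, C8 holds the hydrogen, and a triple bond joins them.

Now check the right side against that. The product `CCC(=O)c1ccc(-[c:6]2[n:5][s:2][cH:8][c:7]2Br)cc1` holds a five-membered ring with one nitrogen and one sulfur in it. Two bonds form: C6-C7 and S2-C8. C6 keeps the benzene ring and N5, C7 keeps the bromine and C8, and S2 keeps N5. Walk round the new ring and the atoms come in the sequence C6, N5, S2, C8, C7, then back to C6.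

As drawn, from left to right, this step is a 1,3-dipolar cycloaddition of a nitrile sulfide to an alkyne.

The drawing settles the connections. It gives no energy and no distance, and those have to come from a calculation, whose terms deserve scrutiny from the outset. Here the level is B3LYP-D3(BJ)/def2-SVP in the gas phase and the energies are given in electronic energy, unless something else is named; a barrier is counted from the complex of the two partners. Also, bond orders are Wiberg bond orders in the IAO basis.

Where, then, does the transition state lie? The transition state lies at 23% of the stretch of the path in which the bonds change. Put to the test of the bonds themselves, judged by how far the bond changes have come, the transition state is early. As for the path as a whole, along the path the bonds change in one stage.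

How high is the transition state, then? The calculation gives a barrier of 15.5 kcal/mol in electronic energy above the complex of the two partners at B3LYP-D3(BJ)/def2-SVP in the gas phase. Beside it stands a barrier of 17.2 kcal/mol in electronic energy above the complex of the two partners at ωB97M-V/def2-TZVP//B3LYP-D3(BJ)/def2-SVP in the gas phase.

Take the two pairs of atoms that must end up bonded, C6 with C7 and S2 with C8. What separates each pair once the stretch has moved on? 51% into the stretch of the path in which the bonds change, the electronic energy at B3LYP-D3(BJ)/def2-SVP in the gas phase stands at 1.1 kcal/mol below the complex of the two partners; C6-C7 is 1.94 Å long (bond order 0.68), S2-C8 is 2.44 Å long (0.65).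

Look once more at C6-C7 and S2-C8: what lengths and bond orders do they show towards the close of the stretch? 99% into that stretch the energy stands at -62.1 kcal/mol; C6-C7 is 1.47 Å long (bond order 1.17), S2-C8 is 1.87 Å long (1.12).

Finished there? At 99% of that stretch the path is not yet at its end: the energy there lies 13.5 kcal/mol above the minimum at the product end of the path. The calculation closes with a reaction energy in electronic energy between the minima at the two ends of the path at B3LYP-D3(BJ)/def2-SVP in the gas phase that comes to -75.6 kcal/mol. B3LYP-D3(BJ)/def2-SVP puts this step's reaction energy too high: on the same geometries ωB97M-V/def2-TZVP gives -84.6 kcal/mol.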